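Question: for the fragmentation `C[C:7](C)([N:5]=O)[C:6](=O)[OH:9]>>C[C:7](C)=[C:6]=O.O=[N:5][OH:9]`, how does the computed barrier differ among the levels applied to one set of optimised geometries?

Answer. At the saddle point the reacting atoms N5, C7, C6 and O9 form a ring of four atoms, and every bond that changes lies in it. The reactant `C[C:7](C)([N:5]=O)[C:6](=O)[OH:9]` carries on C7 two methyl groups, the nitroso group through N5, and the carboxyl group through C6. The hydroxyl oxygen O9 is bonded to C6. In the products O9 sits on N5, as `O=[N:5][OH:9]` shows, and the carbon part is left as `C[C:7](C)=[C:6]=O`. Reading the two sides against each other gives the list of changes. O9-N5 forms. C7-N5 breaks. C6-O9 breaks. C7-C6 rises to a double bond. The hydroxyl group thus travels as a whole from the carboxyl carbon to the nitroso nitrogen, and the hydrogen on O9 stays where it is.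

The saddle point and the minima on both sides of it were optimised at B3LYP-D3(BJ)/def2-SVP in the gas phase. Each of the other levels is a single point on those geometries. Three questions are open. How high is the barrier at the geometry's own level? What does each of the other levels give for it? By how much, and in which direction, is each of them shifted against the geometry's own level?

A convention comes before any number: energies are given in electronic energy at B3LYP-D3(BJ)/def2-SVP in the gas phase, unless something else is named, and a barrier is counted from the minimum at the reactant end of the path.

For the four-atom ring the calculation finds a barrier of 58.2 kcal/mol in electronic energy above the minimum at the reactant end of the path at B3LYP-D3(BJ)/def2-SVP in the gas phase. With the dispersion term left out, the same step has a barrier of 58.1 kcal/mol in electronic energy above the minimum at the reactant end of the path at B3LYP/def2-SVP//B3LYP-D3(BJ)/def2-SVP in the gas phase. The next level in the series yields a barrier of 69.6 kcal/mol in electronic energy above the minimum at the reactant end of the path at M06-2X/def2-TZVP//B3LYP-D3(BJ)/def2-SVP in the gas phase. The final level of the series returns a barrier of 66.8 kcal/mol in electronic energy above the minimum at the reactant end of the path at ωB97M-V/def2-TZVP//B3LYP-D3(BJ)/def2-SVP in the gas phase.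

The reaction energies are taken in the same order of levels. One molecule has become two, and the geometry's own level assigns to this a reaction energy in electronic energy between the minima at the two ends of the path at B3LYP-D3(BJ)/def2-SVP in the gas phase that comes to 40.0 kcal/mol. Leaving out the dispersion term results in a reaction energy in electronic energy between the minima at the two ends of the path at B3LYP/def2-SVP//B3LYP-D3(BJ)/def2-SVP in the gas phase that comes to 38.3 kcal/mol. Then comes a reaction energy in electronic energy between the minima at the two ends of the path at M06-2X/def2-TZVP//B3LYP-D3(BJ)/def2-SVP in the gas phase that comes to 42.7 kcal/mol. The series closes with a reaction energy in electronic energy between the minima at the two ends of the path at ωB97M-V/def2-TZVP//B3LYP-D3(BJ)/def2-SVP in the gas phase that comes to 41.5 kcal/mol.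

Now the shifts of the barrier against the geometry's own level, again in that order. As for dispersion, at B3LYP-D3(BJ)/def2-SVP, in electronic energy, the D3(BJ) dispersion term moves the barrier, counted from the minimum at the reactant end of the path, by 0.1 kcal/mol, which counts as about the same. In electronic energy in the gas phase, the change from B3LYP-D3(BJ)/def2-SVP to M06-2X/def2-TZVP//B3LYP-D3(BJ)/def2-SVP raises the barrier, counted from the minimum at the reactant end of the path, by 11.4 kcal/mol. In electronic energy in the gas phase, the change from B3LYP-D3(BJ)/def2-SVP to ωB97M-V/def2-TZVP//B3LYP-D3(BJ)/def2-SVP raises the barrier, counted from the minimum at the reactant end of the path, by 8.6 kcal/mol.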